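Let us begin with what the forecaster had on the board: the structures, the bonds that change, the level and the medium. It had no number from the calculation, neither an energy nor a length.

We write the step out in full as `C[C@:7]1(C2CCC2)[CH2:6][C:9](=O)[O:8]1>>C[C:7](C1CCC1)=[O:8].O=[C:9]=[CH2:6]`. The step drawn here, read from left to right, is a [2+2] cycloreversion of a beta-lactone to a ketene and a carbonyl compound.

Let us read the drawing slowly. The reactant holds a four-membered lactone ring. Going round it we meet the methylene carbon C6, then C7, then O8, then C9. C7 carries a methyl group and a cyclobutyl group, and C9 carries the carbonyl oxygen. As drawn, C6-C7 and O8-C9 break, C7-O8 rises to a double bond, and C6-C9 rises to a double bond. The fragments are a ketone on the C7 side and ketene on the C9 side.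

What can one make of this from the structures alone? The forecaster reasoned that the two ring bonds should break very unevenly. It reasoned that stretching C6-C7 would build positive character on C7, and that the adjacent oxygen and the two alkyl groups would stabilize it. The negative character left on C6 should spread onto the carbonyl at C9, like an enolate. Stretching O8-C9 in the lead would put charge on a poorly stabilized oxygen and an acyl carbon, and that should cost more. The forecaster expected C6-C7 to be stretched well past a normal bond at the transition state, and it expected O8-C9 to be elongated only modestly. The forecaster argued that the barrier would have to pay for a strong carbon-carbon bond and a strong carbon-oxygen bond. The forecaster pictured the new double bonds only partly formed, and it judged that the transition state would be central.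

Now we turn to the calculation. How high is the climb? What follows is electronic energy at ωB97M-V/def2-TZVP on geometries from B3LYP-D3(BJ)/def2-SVP in the gas phase wherever nothing else is named, with each barrier counted from the minimum at the reactant end of the path. The saddle point carries a single imaginary frequency of 427i cm-1. The calculation arrives at a 54.7 kcal/mol barrier in electronic energy above the minimum at the reactant end of the path at ωB97M-V/def2-TZVP//B3LYP-D3(BJ)/def2-SVP in the gas phase. The blind forecast of 56.0 kcal/mol for the barrier in electronic energy above the minimum at the reactant end of the path at ωB97M-V/def2-TZVP//B3LYP-D3(BJ)/def2-SVP in the gas phase lies 1.3 kcal/mol over the calculated value and counts as a hit. For the step as a whole we have a 23.4 kcal/mol reaction energy in electronic energy between the minima at the two ends of the path at ωB97M-V/def2-TZVP//B3LYP-D3(BJ)/def2-SVP in the gas phase.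

Then the lengths, one breaking bond at a time. For the carbon-carbon bond the calculation has C6-C7 at 1.55 Å at the reactant end of the path and C6-C7 at 2.38 Å at the transition state. The forecast of 2.20 Å for C6-C7 is 0.18 Å shorter than the calculated value. On the carbon-oxygen side we find O8-C9 at 1.36 Å at the reactant end of the path and O8-C9 at 1.63 Å at the transition state. The forecast of 1.72 Å for O8-C9 is 0.09 Å longer than the calculated value and counts as a hit.

Next, the motion at the saddle point. Of the stretching of the two breaking bonds in the imaginary mode, C6-C7 makes up 47%, and of the stretching of the two breaking bonds in the imaginary mode, O8-C9 makes up 53%.

Lengths are one ruler, and we want a second. Bond orders are Wiberg bond orders in the IAO basis and charges are IAO charges, at B3LYP-D3(BJ)/def2-SVP. Two ring carbons come next, and we start with C6 with a charge of -0.33 e at the reactant end of the path and C7 with a charge of 0.24 e. Along the path we then meet C6 with a charge of -0.48 e at the transition state and C7 with a charge of 0.37 e.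

How far have the bonds come? The two breaking bonds come with a bond order of 0.30 for C6-C7 and a bond order of 0.59 for O8-C9. The other two ring bonds stand at a bond order of 1.37 for C6-C9 and a bond order of 1.33 for C7-O8. On the scale of each bond's whole change, C6-C7 stands at 69% of its change in bond order, and O8-C9 stands at 45% of its change in bond order. At the transition state, C6-C7 is further along than O8-C9. The two breaking bonds have made 57% of their change in bond order on average at the transition state, with a synchronicity of 0.79 at the transition state. The blind forecast that the transition state would be central holds: this is a central transition state.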